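The forecaster could see the drawn structures, the bonds that change, the level and the medium; it could see no number of the calculation. Partner A is `C=[CH:8]CC(O)CO`, which bears H8 and C8, and partner B is `[NH:5]=[C:3]=O`, which bears C3 and N5. In partner A, C8 is the internal carbon of the alkene and carries H8 and a chain with two hydroxyl groups. In partner B, C3 stands between oxygen and N5, doubly bonded to each. C3-C8 forms, N5-H8 forms, C8-H8 breaks and C3-N5 drops to a single bond. The reacting atoms make a ring of four atoms at the transition state.

What should such a step cost? The forecaster reasoned that the three bond events would share one transition state. It thought that a four-center addition of this kind would be disfavoured by orbital symmetry. The forecaster argued that the step would have to pay for a long hydrogen migration and for poor overlap. The hydroxyl groups on the chain were thought to be too remote to help. The forecaster reasoned that the electrophilic carbon C3 should favour approach to the alkene carbon, but that no base or conjugation would assist the breaking of the strong vinylic bond to H8. The forecaster concluded that conjugation in the product would arrive only after the transition state. It guessed a barrier typical of a forbidden four-center hydrogen transfer.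

What should the saddle point look like? The hydrogen should sit roughly midway between C8 and N5. The forecaster expected C8-H8 to be stretched noticeably more than N5-H8 would be elongated against its final value. It guessed a length for each of these two bonds. The forecaster judged that the bond changes would be balanced enough for a central geometry.

How high is the climb? Energies are given in electronic energy at ωB97M-V/def2-TZVP//B3LYP-D3(BJ)/def2-SVP in the gas phase, unless something else is named, and a barrier is counted from the complex of the two partners. Keeping the structures of the saddle point and of the minima on both sides as B3LYP-D3(BJ)/def2-SVP gave them, the barrier in electronic energy above the complex of the two partners in the gas phase is 57.5 kcal/mol at B3LYP-D3(BJ)/def2-SVP, 61.9 kcal/mol at M06-2X/def2-TZVP and 61.1 kcal/mol at ωB97M-V/def2-TZVP. The blind forecast of 52.0 kcal/mol for the barrier in electronic energy above the complex of the two partners at ωB97M-V/def2-TZVP//B3LYP-D3(BJ)/def2-SVP in the gas phase lies 9.1 kcal/mol under the calculated value.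

What lies beyond the saddle point? The far side of the climb brings a -19.7 kcal/mol reaction energy in electronic energy between the minima at the two ends of the path at ωB97M-V/def2-TZVP//B3LYP-D3(BJ)/def2-SVP in the gas phase. The path runs in one stage.

How long are the bonds at the moving hydrogen? For the carbon-hydrogen bond at C8, the optimised structures have C8-H8 at 1.10 Å at the reactant end of the path and C8-H8 at 1.26 Å at the transition state. The forecast of 1.42 Å for C8-H8 is 0.16 Å longer than the calculated value. On the nitrogen side, the structures show N5-H8 at 1.01 Å at the product end of the path and N5-H8 at 1.54 Å at the transition state. The forecast of 1.35 Å for N5-H8 is 0.19 Å shorter than the calculated value. The guess that C8-H8 would be stretched more than N5-H8 does not hold: N5-H8 is the more elongated bond.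

What moves at the saddle point? The calculation finds a single imaginary frequency of 1177i cm-1. N5-H8 makes up 55% of the stretching of the three forming and breaking bonds in the imaginary mode, C8-H8 makes up 43% of the stretching of the three forming and breaking bonds in the imaginary mode and C3-C8 makes up 2% of the stretching of the three forming and breaking bonds in the imaginary mode.

Which way does charge travel? By bond order is meant the Wiberg bond order in the IAO basis, by charge the IAO charge, at B3LYP-D3(BJ)/def2-SVP. The gap from the HOMO of partner B to the LUMO of partner A at B3LYP-D3(BJ)/def2-SVP, 8.2 eV, is larger than the gap from the HOMO of partner A to the LUMO of partner B at B3LYP-D3(BJ)/def2-SVP, 7.1 eV. Partner A has given up 0.35 e of charge at the transition state. The moving hydrogen appears as H8 with a charge of 0.12 e at the reactant end of the path and H8 with a charge of 0.29 e at the transition state. The nitrogen that receives it appears as N5 with a charge of -0.44 e at the reactant end of the path and N5 with a charge of -0.58 e at the transition state.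

How far has each bond come? Between the two carbons, the structures have C3-C8 at 1.51 Å at the product end of the path and C3-C8 at 1.70 Å at the transition state. In bond order, the bond order of N5-H8 at the transition state, 0.24, is smaller than that of C3-C8, 0.65. C3-C8 stands at 66% of its change in bond order at the transition state, C8-H8 stands at 49% of its change in bond order and N5-H8 stands at 26% of its change in bond order. Along the path C3-C8 changes before N5-H8. The three bonds share a synchronicity of 0.78 at the transition state. The three forming and breaking bonds have made 47% of their change in bond order on average at the transition state. The blind forecast that the transition state would be central holds: this is a central transition state.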